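Let us start at the reactant end of the path, with every bond still as drawn. You have `C[O:2][C:6](C)(C)[C@@H:8](N)[C@@H:9](C)O` in front of you. Find the methoxy oxygen O2: it is bonded to C6, the carbon that also carries two methyl groups. C6 is bonded to C8, the carbon with the amino group, and C8 is bonded to C9, the carbon with a methyl group and the hydroxyl group. Now look at the product, `C[O:2][C@@H:8](N)[C:6](C)(C)[C@@H:9](C)O`. The methoxy oxygen has moved to C8, and C9 has moved to C6. The link from C6 to C8 is there on both sides.

What has to happen to the bonds? Two break and two form. C6-O2 breaks and C8-C9 breaks. C8-O2 forms and C6-C9 forms. The two groups trade places across the bond that joins C6 and C8, and the reacting atoms O2, C6, C8 and C9 form a ring of four atoms at the transition state.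

That leaves you with questions the drawing cannot answer. Do the four bonds change as one, or one after the other? Where on the path does the transition state lie? And how high is the barrier?

Two conventions, and then we walk. On the bonds, charges are IAO charges and bond orders are Wiberg bond orders in the IAO basis. On the energies, energies are given in electronic energy at B3LYP-D3(BJ)/def2-SVP in the gas phase, unless something else is named, and a barrier is counted from the minimum at the reactant end of the path.

Take a point at the start of the stretch and look at the four distances around the ring, the two bonds still in place and the two gaps that are to close. In the calculation, 3% into the stretch of the path in which the bonds change, the electronic energy at B3LYP-D3(BJ)/def2-SVP in the gas phase stands at 30.3 kcal/mol above the minimum at the reactant end of the path; C6-C9 is 2.50 Å long (bond order 0.01), C8-O2 is 2.52 Å long (0.01), C8-C9 is 1.65 Å long (0.90), C6-O2 is 1.80 Å long (0.76).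

Keep your eye on the same four contacts, and ask where each of them stands once the path has reached its top. Where is that top? According to the computed path, the transition state comes at 48% of the stretch of the path in which the bonds change. Is that on the reactant side or the product side? Here judged by how far the bond changes have come, the transition state is central.

Now step to the point just past it and read the ring again, the old pair against the new pair. There, 51% into the stretch of the path in which the bonds change, the electronic energy at B3LYP-D3(BJ)/def2-SVP in the gas phase stands at 82.1 kcal/mol above the minimum at the reactant end of the path; C6-C9 is 2.25 Å long (bond order 0.32), C8-O2 is 2.23 Å long (0.16), C8-C9 is 2.25 Å long (0.25), C6-O2 is 2.33 Å long (0.10).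

You asked about the sequence. The oxygen has one bond to give up and one to make. What does it do with them? The answer from the bond orders is that along the path C8-O2 lags behind C6-O2. And the bond that O2 leaves, set against the new carbon-carbon bond at the same carbon C6? Again there is an order: along the path C6-O2 changes before C6-C9. Does the journey fall into separate parts? For the profile as a whole, the path has a single stage.

One question is left: the height. The top of this path corresponds to a barrier of 82.5 kcal/mol in electronic energy above the minimum at the reactant end of the path at B3LYP-D3(BJ)/def2-SVP in the gas phase. Single-point energies on the same geometries yield a barrier of 91.6 kcal/mol in electronic energy above the minimum at the reactant end of the path at ωB97M-V/def2-TZVP//B3LYP-D3(BJ)/def2-SVP in the gas phase.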